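Start with what is drawn. The reactant `C[C:2]1([N:6]=[N+:8]=[N-:7])[C:9](=O)[NH:4]1` is a three-membered ring made of C2, the carbonyl carbon C9 and the nitrogen N4, which carries a hydrogen. C2 holds two further groups: a methyl group and an azide, attached through N6, with N8 in the middle and N7 at the free end. The product `C[c:2]1[n:6][n:8][n:7][c:9](=O)[nH:4]1` is a six-membered ring in which all three azide nitrogens have become ring members.

To get from one to the other, the ring bond C9-C2 breaks and the new bond C9-N7 forms. The carbonyl carbon thus leaves C2 and ends up on the terminal nitrogen of the azide, while N4 stays attached to both carbons throughout. At the saddle point five of the six reacting atoms form a ring, and one bond that changes only in its computed order lies outside it.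

The saddle point and the minima on both sides of it were optimised at B3LYP-D3(BJ)/def2-SVP; each other level is a single point on those geometries. For anyone planning around such a number, the questions are practical. How high is the barrier of this ring expansion? How far does the number differ when the dispersion term is left out, and when another level is used?

A convention comes before the energies: unless something else is named, an energy here is an electronic energy at B3LYP-D3(BJ)/def2-SVP in the gas phase, and a barrier is counted from the minimum at the reactant end of the path.

The shifts come ahead of the barriers. For the dispersion correction, at B3LYP-D3(BJ)/def2-SVP, in electronic energy, the D3(BJ) dispersion term moves the barrier, counted from the minimum at the reactant end of the path, by 0.6 kcal/mol, which counts as about the same. For the remaining level the calculation finds that going from B3LYP-D3(BJ)/def2-SVP to M06-2X/def2-TZVP//B3LYP-D3(BJ)/def2-SVP, in electronic energy in the gas phase, raises the barrier, counted from the minimum at the reactant end of the path, by 8.5 kcal/mol.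

Now the barriers themselves, in that order of levels: on the geometries optimised at B3LYP-D3(BJ)/def2-SVP, the saddle point's and those of the minima on both sides, the barrier in electronic energy above the minimum at the reactant end of the path in the gas phase comes to 36.3 kcal/mol at B3LYP-D3(BJ)/def2-SVP, 36.9 kcal/mol at B3LYP/def2-SVP and 44.7 kcal/mol at M06-2X/def2-TZVP.

What does the ring expansion give back once the six-membered ring is closed? With the geometry's own level the step has a reaction energy in electronic energy between the minima at the two ends of the path at B3LYP-D3(BJ)/def2-SVP in the gas phase that comes to -36.5 kcal/mol. Leaving out the dispersion term gives a reaction energy in electronic energy between the minima at the two ends of the path at B3LYP/def2-SVP//B3LYP-D3(BJ)/def2-SVP in the gas phase that comes to -35.7 kcal/mol. The third level yields a reaction energy in electronic energy between the minima at the two ends of the path at M06-2X/def2-TZVP//B3LYP-D3(BJ)/def2-SVP in the gas phase that comes to -36.6 kcal/mol.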